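The 4-methoxyphenyl member is drawn as `COc1ccc(/[N:1]=[C:3](\C)[O:2][C:9](C)=O)cc1>>COc1ccc([N:1]([C:3](C)=[O:2])[C:9](C)=O)cc1`, the methoxymethyl member as `COC/[N:1]=[C:3](\C)[O:2][C:9](C)=O>>COC[N:1]([C:3](C)=[O:2])[C:9](C)=O`.

The pair shown is made of two reactions of a single class: from left to right as drawn, a Mumm rearrangement each time.

Both reactions share one reacting framework, whose atoms carry the same labels in each: N1, C3, O2 and C9. The left-hand side of each reaction holds a single molecule, with N1 joined to C3 by a double bond; C3 also bears a methyl group and O2, and O2 is bonded to C9, the carbonyl carbon of an acetyl group. The right-hand side again holds a single molecule, an isomer of the left-hand one, in which N1 carries two acetyl groups: one built on C3, with O2 as its carbonyl oxygen, and one built on C9. In both members, N1-C9 forms and O2-C9 breaks. In the same step, C3-O2 rises to a double bond and C3-N1 drops to a single bond.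

The members differ in one group, the substituent on N1. In the 4-methoxyphenyl member it is a benzene ring joined to N1 through one ring carbon, with a methoxy group at the para position. In the methoxymethyl member it is a methylene carbon joined to N1 and carrying a methoxy group. On the left-hand side this group stands on N1, an atom whose bonds change, with C3 as the neighbouring atom of the framework. On the right-hand side it stands on N1 as well, now with C3 and C9 as neighbours.

A difference of 1.0 kcal/mol or less is too close to call; above that, the lower reaction energy is the more negative or less positive one; in the solvent model no structure is relaxed again: reactants and products stand as optimised in the gas phase; neither the kind of energy nor the level changes: each number is an electronic reaction energy at B3LYP-D3(BJ)/def2-SVP; right-hand side less left-hand side, taken between the reactant and the product, each at its lowest located minimum: that is either member's reaction energy.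

In the gas phase the 4-methoxyphenyl member shows a reaction energy of -15.4 kcal/mol, the methoxymethyl member one of -20.4 kcal/mol; the methoxymethyl member's reaction energy is the lower of the two, by 5.0 kcal/mol.

In a conductor-like polarizable continuum model of toluene, -16.0 kcal/mol is computed as the reaction energy of the 4-methoxyphenyl member, -20.5 kcal/mol as that of the methoxymethyl member; the two differ by 4.5 kcal/mol, with the methoxymethyl member the lower.

The difference, the methoxymethyl member's reaction energy less the 4-methoxyphenyl member's, is what a formal exchange would cost or give: the methoxymethyl member's reaction forwards together with the 4-methoxyphenyl member's backwards.

As the medium changes, the 4-methoxyphenyl member's reaction energy shifts by -0.6 kcal/mol, the methoxymethyl member's by -0.1 kcal/mol; the difference between the two changes by 0.5 kcal/mol, from -5.0 kcal/mol to -4.5 kcal/mol.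

For this class the count runs over 136 pairs, which draw on 109 reactions: 0.3 kcal/mol is the median size of a difference's change, 0.5 kcal/mol that of a reaction energy's shift; in eight pairs out of ten the change is 0.6 kcal/mol or less; for the 96 pairs that can be ranked in the gas phase, the ranking in the conductor-like model of toluene is the same in 93, reversed in none and too close to call in 3; this pair was itself counted.

On a further pair from this class, the difference in the conductor-like model of toluene can be put equal to the one in the gas phase, a rule that is off by 0.6 kcal/mol or less eight times out of ten; the lower member stays the lower in 93 of 96 pairs that can be ranked; the 0.3 kcal/mol of a difference compares with 0.5 kcal/mol for a reaction energy on its own: larger, though not double; the 0.6 kcal/mol reflects how the differences scatter, not how accurate the continuum model is.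

The rule, applied to this pair, misses by 0.5 kcal/mol, within the 0.6 kcal/mol allowed; and the methoxymethyl member keeps the lower reaction energy from the gas phase to the conductor-like model of toluene.

How often such an estimate holds was counted on some computed cases of the class; for further cases it may hold less often.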